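Bonds to make and break in `CO[C:2]1=[CH:6][CH2:1][CH:3]=[C:11](C)[CH2:5]1>>CO[c:2]1[cH:6][cH:1][cH:3][c:11](C)[cH:5]1.[H][H]`: H1-H5 forms, H1-C1 breaks, C5-H5 breaks. As drawn, from left to right, this step is a loss of dihydrogen from a cyclohexa-1,4-diene to an arene. The reactant `CO[C:2]1=[CH:6][CH2:1][CH:3]=[C:11](C)[CH2:5]1` is a six-membered carbon ring with two double bonds, C6-C2 and C11-C3, and two methylene carbons, C1 and C5, opposite each other in the ring. C1 carries H1 and a second hydrogen, and stands between C6 and C3, each with one hydrogen. C5 carries H5 and a second hydrogen, and stands between C2, which bears the methoxy group, and C11, which bears the methyl group. H1 and H5 start on separate carbons. New in the arene `CO[c:2]1[cH:6][cH:1][cH:3][c:11](C)[cH:5]1` is the benzene ring: C1 and C5 each bear a single hydrogen, and C1-C6, C1-C3, C2-C5 and C5-C11 gain double-bond character. The geometries come from B3LYP-D3(BJ)/def2-SVP; the barriers, electronic energies in the gas phase, count from the reactant at its lowest located minimum. From B3LYP-D3(BJ)/def2-SVP to B3LYP-D3(BJ)/def2-TZVP this step's barrier goes from 49.2 kcal/mol to 49.8 kcal/mol: by +0.6 kcal/mol. Of its class 100 steps are computed alike: for them that move has a median of +0.4 kcal/mol, and eight of ten lie between +0.2 kcal/mol and +0.6 kcal/mol: this step lies at the upper edge of that span. The barrier at B3LYP-D3(BJ)/def2-TZVP of a next step computed alike is estimated by its barrier at B3LYP-D3(BJ)/def2-SVP with the class's median added, give or take 0.2 kcal/mol: the sum lay that near in eight of ten or more of the steps counted. This step's own barriers, 49.2 kcal/mol at B3LYP-D3(BJ)/def2-SVP and 49.8 kcal/mol at B3LYP-D3(BJ)/def2-TZVP, differ by 0.6 kcal/mol; once the median is added the distance is 0.2 kcal/mol (the sum: 49.6 kcal/mol): within the allowance. This step belongs to the 100 steps counted.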